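Start with what sits on the reacting atoms. The first partner, `[CH:7]#[N+:4][CH2-:2]`, is a three-atom chain: C7 is a terminal carbon carrying one hydrogen and drawn with a triple bond to N4, N4 bears the formal positive charge, and C2 is a methylene end with the formal negative charge. The second partner, `[CH2:5]=[C:8](C)N(C)C(C)=O`, is an alkene. Its C5 end is a plain methylene carbon with nothing but two hydrogens on it. Its C8 end carries a methyl group and the nitrogen of an amide that has a methyl group of its own and an acetyl group.

The product, `CC(=O)N(C)[C@]1(C)CC=NC1`, is a five-membered ring containing one nitrogen. Reading the labelled reaction `[CH:7]#[N+:4][CH2-:2].CC(=O)N(C)[C:8](C)=[CH2:5]>>CC(=O)N(C)[C@@:8]1(C)[CH2:2][N:4]=[CH:7][CH2:5]1` shows how it is stitched. C7-C5 forms, joining the hydrogen-bearing end of the chain to the methylene end of the alkene. C2-C8 forms, joining the methylene end of the chain to the alkene carbon that holds the methyl group and the amide nitrogen. C8 ends up with four different neighbours and no hydrogen, so it is a stereocentre in the ring. Inside the alkene, C5-C8 drops to a single bond. In the chain, the double bond of the product is drawn between N4 and C7.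

That leaves several things open that the drawings cannot tell. Where on the way from the pair to the ring does the energy top out? How long are the two new bonds at that place? Do C7-C5 and C2-C8 close in one go, or is there a stop between them? And how high is the climb?

Two conventions are needed for following the path. For energies, the level is B3LYP-D3(BJ)/def2-SVP in the gas phase and the energies are given in electronic energy, unless something else is named; a barrier is counted from the complex of the two partners. For bonding, bond orders are Wiberg bond orders in the IAO basis.

Look at the two carbon-carbon gaps near the reactant end of the path. In the calculation, 4% into the stretch of the path in which the bonds change, the electronic energy at B3LYP-D3(BJ)/def2-SVP in the gas phase stands at 9.6 kcal/mol above the complex of the two partners; C7-C5 is 2.69 Å long (bond order 0.07), C2-C8 is 2.86 Å long (0.05).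

The next thing to find is the top of the hill. Following the path onward, the transition state comes at 36% of the stretch of the path in which the bonds change. As to its character, judged by how far the bond changes have come, the transition state is early. Which of the two contacts has come further there? The computed bond orders say that C7-C5 and C2-C8 are about equally far along at the transition state.

Now move past the top and look at the same two distances again, on the product side. There, 49% into the stretch of the path in which the bonds change, the electronic energy at B3LYP-D3(BJ)/def2-SVP in the gas phase stands at 12.6 kcal/mol above the complex of the two partners; C7-C5 is 2.14 Å long (bond order 0.50), C2-C8 is 2.38 Å long (0.42).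

Is there any pause on the way to the ring? On this the result is plain: along the path the bonds change in one stage.

What remains is the height of the climb itself. The path's own level gives a 15.8 kcal/mol barrier in electronic energy above the complex of the two partners at B3LYP-D3(BJ)/def2-SVP in the gas phase. A single-point energy on the same geometries yields a 17.6 kcal/mol barrier in electronic energy above the complex of the two partners at ωB97M-V/def2-TZVP//B3LYP-D3(BJ)/def2-SVP in the gas phase.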